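How can this azide join this alkyne, and how high is the barrier each way?

Let us take it slowly and begin with the drawings. The azide is `COC(=O)C[N:2]=[N+:9]=[N-:6]`. N2 carries a methylene group that leads on to the ester group, N9 stands in the middle of the chain, and N6 is the terminal nitrogen with no substituent. The alkyne is `FC(F)(F)C[C:7]#[CH:3]`. C7 carries a methylene group that leads on to the trifluoromethyl group, and C3 is the terminal carbon with its hydrogen.

Each end of the azide can meet either end of the alkyne, and that gives a fork with two paths. The path named substituted carbon at substituted nitrogen is `COC(=O)C[N:2]=[N+:9]=[N-:6].FC(F)(F)C[C:7]#[CH:3]>>COC(=O)C[n:2]1[n:9][n:6][cH:3][c:7]1CC(F)(F)F`, and there N2-C7 and N6-C3 form. The path named substituted carbon at terminal nitrogen is `COC(=O)C[N:2]=[N+:9]=[N-:6].FC(F)(F)C[C:7]#[CH:3]>>COC(=O)C[n:2]1[n:9][n:6][c:7](CC(F)(F)F)[cH:3]1`, and there N2-C3 and N6-C7 form. Each product as drawn holds a ring of five atoms, three nitrogens and two carbons.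

What might one guess from the structures alone? The forecaster reasoned that the ester group and the trifluoromethyl group would each act only weakly on the reacting atoms. It thought that a small electronic preference would pair N6 with C3. The forecaster argued that the trifluoroethyl group on C7 and the ester-bearing methylene on N2 would approach each other on the path joining N2 to C7. The forecaster pictured the trifluoroethyl group next to the unsubstituted N6 on the other path, away from the azide's own substituent. The forecaster judged that this arrangement would outweigh the small electronic preference. The forecaster expected that the substituted carbon at terminal nitrogen path would have the lower barrier.

Unless something else is named, barriers are counted from the separated molecules and given in electronic energy, in the gas phase, at ωB97M-V/def2-TZVP//B3LYP-D3(BJ)/def2-SVP. The blind forecast that the substituted carbon at terminal nitrogen path would have the lower barrier does not hold: the barrier in electronic energy above the separated molecules at ωB97M-V/def2-TZVP//B3LYP-D3(BJ)/def2-SVP in the gas phase on the substituted carbon at terminal nitrogen path, 18.4 kcal/mol, and that on the substituted carbon at substituted nitrogen path, 19.3 kcal/mol, are about the same.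

Now let us walk along each path to its saddle point. By bond order is meant the Wiberg bond order in the IAO basis, by charge the IAO charge, at B3LYP-D3(BJ)/def2-SVP. On the path that makes N2-C7, the reacting atoms form a ring of five atoms at the transition state. Here N6-C3 at the transition state of the substituted carbon at substituted nitrogen path, 2.15 Å, is shorter than N2-C7, 2.22 Å. Turning to the path that makes N2-C3, the optimised structure has N2-C3 at 2.17 Å and N6-C7 at 2.20 Å at the transition state of the substituted carbon at terminal nitrogen path.

So how do the two heights compare? In the calculation, the barrier in electronic energy above the separated molecules at ωB97M-V/def2-TZVP//B3LYP-D3(BJ)/def2-SVP in the gas phase of the substituted carbon at substituted nitrogen path and that of the substituted carbon at terminal nitrogen path lie 0.9 kcal/mol apart, which counts as about the same. For that reason of size alone, we stop here on the question of a verdict: the substituted carbon at terminal nitrogen path and the substituted carbon at substituted nitrogen path lie too close to name a winner.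

What, then, can we say about the two saddle points themselves? Take the progress of the forming bonds. N6-C3 and N2-C7 are about equally far along at the transition state of the substituted carbon at substituted nitrogen path. Likewise, at the transition state of the substituted carbon at terminal nitrogen path, N2-C3 and N6-C7 are about equally far along. Along the whole reaction coordinate, the transition state is early in both paths.

Next we can look at the charges, beginning with the azide ends. The two paths are about the same in the charge on N2 and the charge on N6, all at the transition state. The alkyne carbons are the place to compare the paths atom by atom. The path that makes N2-C7 has C7 with a charge of -0.02 e at the transition state of the substituted carbon at substituted nitrogen path and C3 with a charge of -0.21 e. The path that makes N2-C3 has C7 with a charge of -0.05 e at the transition state of the substituted carbon at terminal nitrogen path and C3 with a charge of -0.18 e.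

And the products at the far end of each path? The reaction energy in electronic energy between the separate, relaxed molecules of the two sides at ωB97M-V/def2-TZVP//B3LYP-D3(BJ)/def2-SVP in the gas phase on the substituted carbon at terminal nitrogen path, -76.8 kcal/mol, and that on the substituted carbon at substituted nitrogen path, -76.5 kcal/mol, are about the same.

A last look goes to the barriers from the method of the geometries alone. There the calculation comes to a barrier on the substituted carbon at substituted nitrogen path of 11.9 kcal/mol in electronic energy above the separated molecules at B3LYP-D3(BJ)/def2-SVP in the gas phase. Beside it stands a barrier on the substituted carbon at terminal nitrogen path of 12.9 kcal/mol in electronic energy above the separated molecules at B3LYP-D3(BJ)/def2-SVP in the gas phase.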